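Two bonds have to be made and two broken in `c1n[c:7](C2CC2)[n:2][n:9][cH:5]1.Clc1ccc([C:4]#[CH:8])cc1>>Clc1ccc(-[c:4]2[c:7](C3CC3)nc[cH:5][cH:8]2)cc1.[N:2]#[N:9]`: C5-C8 and C7-C4 form, C5-N9 and N2-C7 break. Look at what sits where on the drawing. C7 carries the cyclopropyl group and C4 carries the chlorophenyl ring, so the new bond C7-C4 puts those two groups on neighbouring carbons of the pyridine ring. C8 is the alkyne carbon that still has its hydrogen, and it ends up bonded to C5. N2 and N9 leave the ring and go off as dinitrogen.

The saddle point and the minima on both sides were optimised at B3LYP-D3(BJ)/def2-SVP in the gas phase, and every other level here is a single point on those structures. As drawn, from left to right, this step is a Diels-Alder reaction of a triazine or pyridazine with an alkyne in which dinitrogen leaves in the same kinetic step. From the saddle point the path followed at this level leads down to the aromatic ring and dinitrogen and passes the bicyclic adduct's geometry without stopping at a minimum.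

Anyone planning this ring swap has plain questions. How high is the barrier? What is the reaction energy? How far do those two figures differ from level to level? Energies first need a convention: energies are given in electronic energy at B3LYP-D3(BJ)/def2-SVP in the gas phase and a barrier is counted from the separated molecules, unless something else is named.

For the step itself, the calculation has an 18.8 kcal/mol barrier at B3LYP-D3(BJ)/def2-SVP in the gas phase, in electronic energy, above the separated molecules. The overall reaction comes out at a reaction energy of -95.0 kcal/mol at B3LYP-D3(BJ)/def2-SVP in the gas phase, in electronic energy, between the separate, relaxed molecules of the two sides.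

Five other levels are on hand, and the first keeps the basis set of the geometry. This single point gives a 31.2 kcal/mol barrier at B3LYP/def2-SVP//B3LYP-D3(BJ)/def2-SVP in the gas phase, in electronic energy, above the separated molecules. For the overall reaction it has a reaction energy of -89.8 kcal/mol at B3LYP/def2-SVP//B3LYP-D3(BJ)/def2-SVP in the gas phase, in electronic energy, between the separate, relaxed molecules of the two sides. With B3LYP-D3(BJ)/def2-SVP as the reference, B3LYP/def2-SVP//B3LYP-D3(BJ)/def2-SVP gives a barrier, counted from the separated molecules, that is 12.4 kcal/mol higher, in electronic energy in the gas phase.

Now swap the basis set on that same functional, which brings a 30.0 kcal/mol barrier at B3LYP/6-31G(d)//B3LYP-D3(BJ)/def2-SVP in the gas phase, in electronic energy, above the separated molecules. The reaction side reads as a reaction energy of -90.1 kcal/mol at B3LYP/6-31G(d)//B3LYP-D3(BJ)/def2-SVP in the gas phase, in electronic energy, between the separate, relaxed molecules of the two sides. With B3LYP-D3(BJ)/def2-SVP as the reference, B3LYP/6-31G(d)//B3LYP-D3(BJ)/def2-SVP gives a barrier, counted from the separated molecules, that is 11.2 kcal/mol higher, in electronic energy in the gas phase.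

The geometry's own level with its basis set swapped comes next, with a 17.6 kcal/mol barrier at B3LYP-D3(BJ)/6-31G(d)//B3LYP-D3(BJ)/def2-SVP in the gas phase, in electronic energy, above the separated molecules. Its figure for the overall reaction is a reaction energy of -95.3 kcal/mol at B3LYP-D3(BJ)/6-31G(d)//B3LYP-D3(BJ)/def2-SVP in the gas phase, in electronic energy, between the separate, relaxed molecules of the two sides. With B3LYP-D3(BJ)/def2-SVP as the reference, B3LYP-D3(BJ)/6-31G(d)//B3LYP-D3(BJ)/def2-SVP gives a barrier, counted from the separated molecules, that is 1.2 kcal/mol lower, in electronic energy in the gas phase.

Two other functionals remain. On the basis set just used, the first of them gives a 21.9 kcal/mol barrier at M06-2X/6-31G(d)//B3LYP-D3(BJ)/def2-SVP in the gas phase, in electronic energy, above the separated molecules. The reaction stands at a reaction energy of -97.3 kcal/mol at M06-2X/6-31G(d)//B3LYP-D3(BJ)/def2-SVP in the gas phase, in electronic energy, between the separate, relaxed molecules of the two sides. With B3LYP-D3(BJ)/def2-SVP as the reference, M06-2X/6-31G(d)//B3LYP-D3(BJ)/def2-SVP gives a barrier, counted from the separated molecules, that is 3.1 kcal/mol higher, in electronic energy in the gas phase.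

The last one returns to the basis set of the geometry and gives a 22.6 kcal/mol barrier at ωB97X-D/def2-SVP//B3LYP-D3(BJ)/def2-SVP in the gas phase, in electronic energy, above the separated molecules. Its reaction figure is a reaction energy of -97.9 kcal/mol at ωB97X-D/def2-SVP//B3LYP-D3(BJ)/def2-SVP in the gas phase, in electronic energy, between the separate, relaxed molecules of the two sides. With B3LYP-D3(BJ)/def2-SVP as the reference, ωB97X-D/def2-SVP//B3LYP-D3(BJ)/def2-SVP gives a barrier, counted from the separated molecules, that is 3.8 kcal/mol higher, in electronic energy in the gas phase.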